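The 4-methoxyphenyl member: `COc1ccc([C:2]2=[CH:9][C@H:4](C)[S:6](=O)(=O)[CH2:3]2)cc1>>COc1ccc([C:2](/[CH:9]=[CH:4]\C)=[CH2:3])cc1.O=[S:6]=O`

The fluoro member: `C[C@H:4]1[CH:9]=[C:2](F)[CH2:3][S:6]1(=O)=O>>C/[CH:4]=[CH:9]\[C:2](F)=[CH2:3].O=[S:6]=O`

Taken from left to right as drawn, the one reaction is a cheletropic loss of sulfur dioxide from a 3-sulfolene to a diene and so is the other.

Both reactions start from the same ring: five atoms, S6, C3, C2, C9 and C4, with two oxygens on S6, a methyl group on the stereocentre C4, and a double bond between C2 and C9. Each left-hand side is that one sulfolene molecule. Each right-hand side is two molecules: an open-chain diene and sulfur dioxide, which is S6 with its two oxygens.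

Two bonds break, C4-S6 and C3-S6, and the ring is gone. No pair of atoms unbonded on the left is bonded on the right. C4-C9 rises to a double bond, and C2-C3 rises to a double bond. C9-C2 drops to a single bond. The diene runs C4, C9, C2, C3, with the methyl group on C4 and C3 as its methylene end. The stereocentre at C4 is gone, and the methyl group and C2 are drawn cis across C4-C9.

The one group that is changed sits on C2. The 4-methoxyphenyl member has a benzene ring there, bonded through a ring carbon, with the methoxy group at the opposite position of that ring. The fluoro member has a fluorine atom there. On both sides the group stands on C2, an atom whose bonds to C3 and C9 both change. On the left, C3 is the one atom between C2 and S6. On the right, C2 is an inner carbon of the diene, between C9 and C3, and S6 is in the separate sulfur dioxide molecule.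

For both members the reaction energy is taken between the separate, relaxed molecules of the two sides, right-hand side less left-hand side; the structures of reactants and products were optimised once, at B3LYP-D3(BJ)/def2-SVP, and both levels use them; two reaction energies within 1.0 kcal/mol of each other are too close to call; otherwise the more negative one is named as the lower; neither the kind of energy nor the medium changes: each number is an electronic reaction energy in the gas phase.

At B3LYP-D3(BJ)/def2-SVP the reaction energy of the 4-methoxyphenyl member is 13.2 kcal/mol and that of the fluoro member 5.5 kcal/mol; the difference comes to 7.7 kcal/mol, and the lower value belongs to the fluoro member.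

The 4-methoxyphenyl member's reaction energy at ωB97M-V/def2-TZVP amounts to 21.2 kcal/mol, the fluoro member's to 15.7 kcal/mol, so that the fluoro member lies 5.5 kcal/mol lower.

The difference, the fluoro member's reaction energy less the 4-methoxyphenyl member's, is what a formal exchange would cost or give: the fluoro member's reaction forwards together with the 4-methoxyphenyl member's backwards.

As the level changes, the 4-methoxyphenyl member's reaction energy shifts by +8.0 kcal/mol, the fluoro member's by +10.2 kcal/mol: the difference goes from -7.7 kcal/mol to -5.5 kcal/mol, a change of 2.2 kcal/mol.

The count for this class covers 397 pairs built from 293 reactions: 0.7 kcal/mol is the median size of a difference's change, 9.1 kcal/mol that of a reaction energy's shift; in eight pairs out of ten the change is 1.5 kcal/mol or less; ranking is possible at B3LYP-D3(BJ)/def2-SVP for 300 pairs: at ωB97M-V/def2-TZVP the ranking comes out the same in 269, opposite in none, too close to call in 31; that count includes this pair.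

For a pair of the class that was not counted, no correction is applied: the difference at B3LYP-D3(BJ)/def2-SVP is taken over at ωB97M-V/def2-TZVP, and eight times out of ten that misses by 1.5 kcal/mol or less; the ranking is kept in 269 of 300 ranked pairs; one reaction energy alone shifts by 9.1 kcal/mol in the median, at least double the 0.7 kcal/mol of a difference; the 1.5 kcal/mol reflects how the differences scatter, not how accurate either level is.

This pair's own difference changes by 2.2 kcal/mol between the two settings, outside the rule's 1.5 kcal/mol; the ranking is the same both times: the fluoro member lies lower at B3LYP-D3(BJ)/def2-SVP and at ωB97M-V/def2-TZVP.

How often such an estimate holds was counted on some computed cases of the class; for further cases it may hold less often.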